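Question: how does the ring `CC(=O)O[C@H:9]1[CH:7]=[CH:3][CH2:6][S:2]1(=O)=O` come apart into the diene `C=C/C=C/OC(C)=O` and sulfur dioxide, and what does the path between them look like?

The reactant is a five-membered ring. S2 is the ring's sulfur and carries two oxygens. C9 is bonded to S2 and bears the ester group through its oxygen. C6 is the other carbon on S2 and is a plain methylene. C7 and C3 link C9 to C6 and share the ring's double bond. Two bonds break, C9-S2 and C6-S2, and S2 leaves with its two oxygens. In the same step C9-C7 rises to a double bond and C3-C6 rises to a double bond, while C7-C3 drops to a single bond. The four carbons remain as an open chain with the ester oxygen on C9.

From these structures alone, a forecaster would reason about four matters. The forecaster reasoned that S2 would depart from the two ends of a four-carbon chain at once. It concluded that such a fragmentation should pass through a single transition state with no intermediate, so the path should run in one stage. The forecaster argued that a lone pair on the ester oxygen would help the stretching of C9-S2, while the plain methylene C6 would offer no such help. It expected the ring to open more readily at C9, and it pictured C6-S2 catching up only after the saddle. The forecaster judged the loss of a small molecule and the gain of a conjugated diene to be favourable, and it reasoned that this would place the transition state near the middle of the path. The forecaster assumed that rings of this type would need heating. It expected the ester oxygen on C9 to trim the barrier of the unsubstituted ring.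

Now to the path itself, from the reactant end to the product end. What follows is electronic energy at B3LYP-D3(BJ)/def2-SVP in the gas phase wherever nothing else is named, with each barrier counted from the minimum at the reactant end of the path. Bond orders are Wiberg bond orders in the IAO basis. The two bonds to sulfur are what to look at in the molecule on the climb: 24% into the stretch of the path in which the bonds change, the electronic energy at B3LYP-D3(BJ)/def2-SVP in the gas phase stands at 10.1 kcal/mol above the minimum at the reactant end of the path; C9-S2 is 2.08 Å long (bond order 0.54), C6-S2 is 1.89 Å long (0.69).

Where does the top of the climb lie? The transition state lies at 53% of the stretch of the path in which the bonds change. The blind forecast that the transition state would be central holds: judged by how far the bond changes have come, the transition state is central. That saddle point carries a barrier in electronic energy above the minimum at the reactant end of the path at B3LYP-D3(BJ)/def2-SVP in the gas phase that comes to 16.2 kcal/mol. Beside it stands a barrier in electronic energy above the minimum at the reactant end of the path at ωB97M-V/def2-TZVP//B3LYP-D3(BJ)/def2-SVP in the gas phase that comes to 29.2 kcal/mol. On its height, the blind forecast of 29.0 kcal/mol for the barrier in electronic energy above the minimum at the reactant end of the path at B3LYP-D3(BJ)/def2-SVP in the gas phase was 12.8 kcal/mol too high.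

Do the two carbon-sulfur bonds change together or one after the other? C9-S2 reaches half of its change at 47% of the stretch of the path in which the bonds change, and C6-S2 reaches half of its change at 58% of that stretch. As for the sequence, the blind forecast that C9-S2 would change before C6-S2 along the path has the numbers leaning in its favour: they put C9-S2 ahead, though not by enough on every measure for a firm call.

Towards the product end, the same pair of bonds is what remains to look at: 98% into the stretch of the path in which the bonds change, the electronic energy at B3LYP-D3(BJ)/def2-SVP in the gas phase stands at 4.6 kcal/mol above the minimum at the reactant end of the path; C9-S2 is 2.87 Å long (bond order 0.04), C6-S2 is 2.80 Å long (0.07). Over the whole path, the blind forecast that the path would run in one stage holds: the path has a single stage.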